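I read the drawn structures first. The reactant is `C[C:5](/[CH:4]=[CH:6]\O)=[C:3](\C)N`. C3 carries a methyl group and an amino group. C5 carries a methyl group and sits next to C3. C4 bears one hydrogen. C6 bears one hydrogen and a hydroxyl group. The carbon chain runs C3, C5, C4, C6, with double bonds drawn at both outer positions.

The product is `C[C:5]1=[CH:4][CH:6](O)[C:3]1(C)N`. Now I list the changes. C3-C6 forms. C3-C5 drops to a single bond. C5-C4 rises to a double bond. C6-C4 drops to a single bond. The product holds a ring of four carbons, and in it C3 has four single bonds to neighbours other than hydrogen.

What would one expect from these drawings alone? The forecaster reasoned that the small ring of the product should place it above the reactant, and that the saddle point should lie above both. It thought that the amino and hydroxyl groups would give some polar help to the new bond. It argued that groups of the same electronic kind at both termini would not create the charge separation that could ease the closure. The forecaster expected the substituents on C3 and C5 to add a further cost. It also reasoned that the ring would be largely made at the saddle point, so the termini should stand close there.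

The saddle point and the energies are the RGD1 data set's: electronic energies at B3LYP-D3/TZVP in the gas phase, each side as the set optimised it. The set assigned the saddle point to this reaction with a trained classifier and reports no path followed from it at a DFT level. Bond orders (Wiberg, IAO basis) and IAO charges are ours, at B3LYP-D3(BJ)/def2-SVP on the set's geometries.

I look at the geometry of the saddle point. The four reacting atoms form a ring of four atoms there. The optimised structure has C3-C6 at 2.32 Å at the transition state. On that distance, the forecast of 2.15 Å for C3-C6 was 0.17 Å too short.

How far has the new bond come? I find C3-C6 with a bond order of 0.43. As a share, C3-C6 stands at 43% of its change in bond order. The three other bonds of the ring come next: C3-C5 with a bond order of 1.24, C5-C4 with a bond order of 1.53 and C6-C4 with a bond order of 1.34. I commit to the calculation's reading of where this picture stands: the transition state is central.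

Now the energies. How high is the climb? The calculation gives a barrier above the reactant that comes to 56.4 kcal/mol. The blind forecast of 45.0 kcal/mol for the barrier was 11.4 kcal/mol too low. How do the two sides compare? The closure has a reaction energy of 15.5 kcal/mol. For the way back, ring opening faces a reverse barrier of 41.0 kcal/mol above the product.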